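In `[H]/N=[CH:4]/[N:9](N)[CH:1]=O` the nitrogen N9 carries three groups: an amino group, the formyl carbon C1 with its oxygen, and the imine carbon C4. C4 in turn bears the hydrogen H4 and is doubly bonded to an outer nitrogen that has a hydrogen of its own. So C1 and C4 are both neighbours of N9, and H4 sits one bond further away from that centre.

Which bonds must change to reach `[CH2:1]=O` and `N=[C:4]=[N:9]N`? The formyl carbon leaves N9, so N9-C1 breaks. It departs with an extra hydrogen: C4-H4 breaks and C1-H4 forms. What stays behind has C4 between two nitrogens, and N9-C4 rises to a double bond.

What shape does the saddle point take? The reacting atoms C1, H4, C4 and N9 form a ring of four atoms there. The geometries of the saddle point and of the minima on both sides of it were optimised at B3LYP-D3(BJ)/def2-SVP, and every other level is a single point on those geometries.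

How are the energies counted? By this convention: barriers are counted from the minimum at the reactant end of the path; unless something else is named they are given in electronic energy, in the gas phase, at B3LYP-D3(BJ)/def2-SVP.

Two questions are now open. How much does the height of this barrier depend on the level that is named with it? And in which direction does each change of level go?

The level closest by name comes next: set against B3LYP-D3(BJ)/def2-SVP, B3LYP/def2-SVP//B3LYP-D3(BJ)/def2-SVP moves the barrier, counted from the minimum at the reactant end of the path, by 0.5 kcal/mol, which counts as about the same, both in electronic energy in the gas phase.

Then comes the change of both method and basis set, and here, set against B3LYP-D3(BJ)/def2-SVP, M06-2X/def2-TZVP//B3LYP-D3(BJ)/def2-SVP raises the barrier, counted from the minimum at the reactant end of the path, by 5.7 kcal/mol, both in electronic energy in the gas phase.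

How high, then, is the barrier itself in each case? In the calculation, on the geometries optimised at B3LYP-D3(BJ)/def2-SVP, the saddle point's and those of the minima on both sides, the barrier in electronic energy above the minimum at the reactant end of the path in the gas phase comes to 80.0 kcal/mol at B3LYP-D3(BJ)/def2-SVP, 79.6 kcal/mol at B3LYP/def2-SVP and 85.8 kcal/mol at M06-2X/def2-TZVP.

What does the step cost between its two ends? At the geometry's own level the calculation finds a reaction energy of 36.8 kcal/mol in electronic energy between the minima at the two ends of the path at B3LYP-D3(BJ)/def2-SVP in the gas phase. The single points at the second level yield a reaction energy of 35.5 kcal/mol in electronic energy between the minima at the two ends of the path at B3LYP/def2-SVP//B3LYP-D3(BJ)/def2-SVP in the gas phase. The third level has a reaction energy of 38.6 kcal/mol in electronic energy between the minima at the two ends of the path at M06-2X/def2-TZVP//B3LYP-D3(BJ)/def2-SVP in the gas phase.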